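`CC(=O)OC[C:4]1=[CH:7][CH:6]=[CH:8][CH2:9][S:2](=O)(=O)[CH2:5]1`

Sulfur S2 stands in a seven-membered ring, carries two oxygens and has a methylene carbon on each side, C5 and C9, while C4, the neighbour of C5, bears a methylene arm that ends in an acetate ester: `CC(=O)OC[C:4]1=[CH:7][CH:6]=[CH:8][CH2:9][S:2](=O)(=O)[CH2:5]1>>CC(=O)OC[C:4](/[CH:7]=[CH:6]\[CH:8]=[CH2:9])=[CH2:5].O=[S:2]=O`. The step drawn here, read from left to right, is a cheletropic loss of sulfur dioxide from a 2,7-dihydrothiepine 1,1-dioxide to a hexa-1,3,5-triene whose middle double bond is cis along the chain. The reactant is a cyclic sulfone whose carbon part holds a conjugated diene: C7-C4 and C8-C6 are drawn double, with C6-C7 single between them, and C7, C6 and C8 each bear one hydrogen. C5 is bonded to C4, and C9 is bonded to C8. Two bonds break, C9-S2 and C5-S2, and S2 departs with both its oxygens as sulfur dioxide. The ring opens to a chain of six carbons with three double bonds. C4-C5 rises to a double bond, C9-C8 rises to a double bond and C6-C7 rises to a double bond, while C8-C6 and C7-C4 each drop to a single bond. C5 and C9 are now methylene ends of that chain, and C4 bears the ester arm, C5 and C7. In this class one molecule passes through the saddle point; its barriers here are measured from the reactant at its lowest located minimum, at B3LYP-D3(BJ)/def2-SVP, gas phase, on that level's own geometries and harmonic frequencies. A barrier with zero-point energy is the electronic barrier plus the change in the energy that vibrations retain at absolute zero. In electronic energy the barrier is 21.9 kcal/mol, with zero-point energy 19.0 kcal/mol: this step's correction comes to -2.9 kcal/mol. Counted over 109 of the class's steps, the correction has a median of -2.7 kcal/mol; the middle four fifths reach from -3.0 kcal/mol to -2.5 kcal/mol; the step told here lies inside that range. For a further step of the class: its electronic barrier less 2.7 kcal/mol, margin 0.3 kcal/mol: enough in at least four of five counted steps. What the median correction gives here, 19.2 kcal/mol, misses the computed 19.0 kcal/mol by 0.2 kcal/mol: inside the margin. This step's electronic barrier is better taken from ωB97M-V/def2-TZVP, which on the same geometries gives 39.0 kcal/mol.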